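Look at the two molecules before anything else. The first is `N1=[CH:2][CH:1]1[CH3:7]`, a three-membered ring made of the nitrogen, C2 and C1. C2 is doubly bonded to the nitrogen, and C1 carries the methyl group C7, one of whose hydrogens is H7. The second is propene, `C[CH:9]=[CH2:8]`, with a methyl group on C9 and a bare methylene end at C8. The product is `C[CH:9](/[CH:2]=N\[CH:1]=[CH2:7])[CH3:8]`, an open chain.

What has to happen to get there? Two bonds form: C2-C9 is a new bond, and C8-H7 is a new bond. Two bonds break: C7-H7 is lost, and C1-C2 breaks, which opens the small ring. C1-C7 rises to a double bond and C9-C8 drops to a single bond. Count the reacting atoms, H7, C7, C1, C2, C9 and C8, and you have a ring of six atoms at the transition state.

What would you guess from the drawings alone? A forecaster who saw only the structures reasoned that a saturated carbon-carbon bond and a methyl carbon-hydrogen bond would both have to be cut in the same step. It thought propene would be a poor partner for this, and it expected the barrier to be large on that account. The forecaster argued that opening the small ring should be the cheapest motion available, so C1-C2 should stretch before C7-H7 gives up its hydrogen. It expected the hydrogen shift to come only once the carbon skeleton had committed. The forecaster concluded that the path would pass one transition state but would show two distinguishable phases. It guessed that this transition state would sit midway between the complex and the product.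

Now walk the path from the reactant end. Two conventions come before any number. For the energies, the level is B3LYP-D3(BJ)/def2-SVP in the gas phase and the energies are given in electronic energy, unless something else is named; a barrier is counted from the complex of the two partners. For the bonds, the bond orders are of Wiberg's kind, in the IAO basis and the charges are IAO charges.

Take a point on the way up and look at all four changing bonds around the ring of reacting atoms: 25% into the stretch of the path in which the bonds change, the electronic energy at B3LYP-D3(BJ)/def2-SVP in the gas phase stands at 43.5 kcal/mol above the complex of the two partners; C8-H7 is 1.70 Å long (bond order 0.12), C2-C9 is 2.25 Å long (0.16), C7-H7 is 1.12 Å long (0.82), C1-C2 is 1.68 Å long (0.81).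

Where do you look next? Move on to the neighbourhood of the summit and check the same four bonds again, the two that are being made against the two that are being given up: 50% into that stretch the energy stands at 53.2 kcal/mol; C8-H7 is 1.31 Å long (bond order 0.55), C2-C9 is 2.13 Å long (0.53), C7-H7 is 1.42 Å long (0.37), C1-C2 is 1.84 Å long (0.40).

Where does the summit itself lie? In the calculation, the transition state lies at 45% of the stretch of the path in which the bonds change. On its position, the blind forecast that the transition state would be central holds: judged by how far the bond changes have come, the transition state is central.

How high is it? The path's own top corresponds to a barrier in electronic energy above the complex of the two partners at B3LYP-D3(BJ)/def2-SVP in the gas phase that comes to 55.2 kcal/mol. A single-point energy on the same geometry yields a barrier in electronic energy above the complex of the two partners at ωB97M-V/def2-TZVP//B3LYP-D3(BJ)/def2-SVP in the gas phase that comes to 63.2 kcal/mol. Set against the first of these, the blind forecast of 37.0 kcal/mol for the barrier in electronic energy above the complex of the two partners at B3LYP-D3(BJ)/def2-SVP in the gas phase was 18.2 kcal/mol too low.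

Does the ring bond or the bond to hydrogen go before the other? The midpoints of the two breaking bonds are what you need here: C1-C2 reaches half of its change at 45% of the stretch of the path in which the bonds change, and C7-H7 reaches half of its change at 46% of that stretch. As for the sequence, the blind forecast that C1-C2 would change before C7-H7 along the path stays open: the calculation does not settle it.

And the overall shape of the path? The forecast that the path would run in two stages does not hold: along the path the bonds change in one stage.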